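A: The organic partner is an allyl group on the imine nitrogen of a ring that holds sulfur, nitrogen and a carbonyl and carries a methoxybenzylidene group, and the end alkene of that allyl group sits side-on on copper. Here is the step, starting from this copper hydride alkene complex: `[CuH:4]<-1<-2(<-[P](CCC[P]2(C)C)(C)C)<-[CH2:3]=[CH:1]1C/N=C1/N(C)C(=O)/C(=C/c2ccc(OC)cc2)S1>>[Cu:4]<-1(<-[P](C)(CCC[P]1(C)C)C)[CH2:3][CH2:1]C/N=C1\S/C(=C\c2ccc(OC)cc2)C(N1C)=O`

B: Arrows mark atoms through which ligands lend electrons to the metal, and neighbouring carbons with arrows are held side-on as one unit. Read that way, what holds Cu4 besides the alkene?

A: At the start Cu4 holds bis(dimethylphosphino)propane. Both phosphorus atoms are bonded to Cu4, and the hydrogen H4 sits on the metal as well. C1 carries the methylene of the allyl chain, and C3 is the terminal carbon.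

B: Which atoms take part in the change?

A: In the drawing C1-H4 forms, and Cu4-H4 and Cu4-C1 break. The step is the shift of a hydride from copper to the inner carbon of a bound alkene.

B: What picked C1 as the carbon that receives H4?

A: The direction of addition was set by the drawing and not chosen by the calculation, and the direction with Cu4 on C1 is not told here.

B: And the benzylidene alkene or the carbonyl on the ring?

A: No other reactive group of the molecule was examined.

B: Which spin state applies to the complex?

A: All three points were computed with paired spins, as a singlet.

B: Then let us walk through the shape.

A: OrbMol v2 (a neural network potential) produced both geometries and energies; the potential was trained to reproduce ωB97M-V/def2-TZVPD, and geometries and energies carry a correction from a small network, which learned at that level from related steps but from none that leave copper on the end carbon. We begin with the hydrogen on the metal. Cu4-H4 is 1.59 Å in the reactant form and 1.63 Å in the transition state.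

B: And the new bond to that hydrogen?

A: C1-H4 measures 1.61 Å in the transition structure.

B: What do the alkene carbons do along the way?

A: In the reactant form Cu4-C1 is 2.24 Å, at the transition state 2.12 Å. In the reactant form C1-C3 is 1.35 Å, at the transition state 1.43 Å.

B: And the product form?

A: There the chain runs as a propyl group from the imine nitrogen to Cu4, with C3 bonded to the metal and C1 a methylene that holds H4. No bond lengths are quoted for the end, as too few were checked.

B: Now the energies.

A: The measure is gas-phase electronic energy, from the starting minimum. The step takes a climb of 11.1 kcal/mol to the saddle point. The path started from one starting conformer.

B: Where does the step finish?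

A: The step ends 9.6 kcal/mol below its start. The product form faces a barrier of 20.7 kcal/mol for the way back.

B: Does the moving hydrogen touch these energies?

A: Zero-point energy is left out of the electronic energies, and a hydrogen moves in this step.

B: What about the rest of the cycle?

A: Only this one step of the cycle was computed.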